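Bonds to make and break, read off `N[C:9](C[CH2:1]CO)=[O:2]>>N[C@:9]1([OH:2])C[C@H:1]1CO`: C9-C1 and O2-H1 are new, C1-H1 has to go. A class means here the same pattern of bonds that form, break or change their order, between the same elements; its members are steps of two public data sets, computed anew.

The reactant is one open chain, a primary amide with a hydroxyl group at its other end. Walking along it: the amide carbon C9, an unlabelled methylene carbon, then C1, then a hydroxymethyl group. C9 has three neighbours: the nitrogen of the amino group, the carbonyl oxygen O2 and that methylene carbon. C1 has four: the same methylene carbon, the carbon of the hydroxymethyl group, H1 and a second hydrogen that stays where it is. C9 and C1 are separated by that one methylene carbon.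

Every atom is neutral as drawn, and no second molecule takes part: one reactant goes to one product, an isomer of it. The amino group and the hydroxyl group at the end of the chain appear nowhere among the bonds that change.

H1 is the hydrogen that C1 gives up: C1-H1 breaks, and O2-H1 forms on the carbonyl oxygen. C9-O2 drops to a single bond.

At the saddle point the reacting atoms form a ring of four atoms.

In the product, C9-C1 closes a cyclopropane ring of three carbons, with the methylene carbon as its third member. C9 now bears the amino group and a new hydroxyl group made of O2 and the former H1; C1 bears the hydroxymethyl group and its one remaining hydrogen. Both of these ring carbons are stereocentres as drawn.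

Geometries from B3LYP-D3(BJ)/def2-SVP; on them electronic energies in the gas phase, barriers from the minimum at the reactant end of the path. 79.5 kcal/mol at M06-2X/def2-TZVP, 79.1 kcal/mol at ωB97M-V/def2-TZVP: this step's barrier moves by -0.4 kcal/mol between the two. For that change the class's median is -0.4 kcal/mol over 95 steps computed alike; eight of ten lie between -1.8 kcal/mol and +0.6 kcal/mol; this step lies inside that span. A small median move, -0.4 kcal/mol: what counts on a next step of this class computed alike is the allowance, 1.4 kcal/mol around the barrier at M06-2X/def2-TZVP with the median added: it held in eight of ten or more of these steps. On this step itself 79.5 kcal/mol with the median added gives 79.1 kcal/mol, 0.0 kcal/mol from the 79.1 kcal/mol at ωB97M-V/def2-TZVP: within that allowance; without the median added the miss is 0.4 kcal/mol; this step is one of the 95 steps counted.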